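Which bonds have to be made and which broken in `COC(OC)[C:7]#[CH:4].C[S:6][OH:2]>>COC(OC)/[CH:7]=[CH:4]/[S@@:6](C)=[O:2]`?

C7-H2 and C4-S6 are the two bonds to make, and O2-H2 is the one to break. The step drawn here, read from left to right, is a syn addition of a sulfenic acid to an alkyne over five centres, giving the vinyl sulfoxide. On the left stands `[CH:4]#[C:7]C(OC)OC`, an alkyne whose triple bond joins C7 and C4. C4 is the terminal carbon and carries one hydrogen of its own. C7 carries a carbon that bears two methoxy groups and one hydrogen. The partner, `C[S:6][OH:2]`, is the sulfenic acid: S6 carries a methyl group and O2, and O2 carries H2. On the right stands a single molecule, `COC(/[CH:7]=[CH:4]/[S@@:6](C)=[O:2])OC`, the vinyl sulfoxide. H2 passes from O2 to C7. S6 now has three neighbours, namely C4, the methyl carbon and O2, and its link to O2 is drawn double, where the acid has it single. C7-C4 is a double bond in the product, with H2 and the dimethoxy-bearing carbon on C7, and S6 and the original hydrogen on C4. Across that double bond, S6 and the dimethoxy-bearing carbon are drawn trans, and S6 is drawn with a defined configuration.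

By reaction energy is meant the difference between the separate, relaxed molecules of the two sides; the energies are electronic, in the gas phase; the two levels differ in how the energy is computed, not in the structures: the geometries are those of B3LYP-D3(BJ)/def2-SVP. At B3LYP-D3(BJ)/def2-SVP this step's reaction energy is -28.4 kcal/mol; at ωB97M-V/def2-TZVP it is -33.5 kcal/mol, a shift of -5.1 kcal/mol. Among the 339 steps counted for this class, the shift has its median at -4.4 kcal/mol; -5.1 kcal/mol to -2.8 kcal/mol holds eight of ten; among those counted, this step lies at the lower end of that span. Given a further step of the class, take 4.4 kcal/mol off the value at B3LYP-D3(BJ)/def2-SVP, and the result estimates that step's reaction energy at ωB97M-V/def2-TZVP, with a margin of 1.6 kcal/mol, that span's farthest reach from its median; that margin is on the change of level alone. Worked on this step, -28.4 kcal/mol less 4.4 kcal/mol makes -32.8 kcal/mol, where ωB97M-V/def2-TZVP gives -33.5 kcal/mol, 0.7 kcal/mol away, inside the margin; taken over unchanged, the value at B3LYP-D3(BJ)/def2-SVP would lie 5.1 kcal/mol from the one at ωB97M-V/def2-TZVP.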